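The forecaster reasoned that the substituents would tell the two ends of each molecule apart. We write the step on the board, so that everyone has the same drawing in front of them: `Clc1ccc([N:4]=[N+:9]=[N-:1])cc1.C/[CH:6]=[CH:2]/[N+](=O)[O-]>>C[C@@H:6]1[N:1]=[N:9][N:4](c2ccc(Cl)cc2)[C@H:2]1[N+](=O)[O-]`.

The step drawn here, read from left to right, is a 1,3-dipolar cycloaddition of an azide to an alkene.

Partner A is `[N-:1]=[N+:9]=[N:4]c1ccc(Cl)cc1`, which bears N1, N4 and N9, and partner B is `C/[CH:6]=[CH:2]/[N+](=O)[O-]`, which bears C2 and C6.

Let us read the drawing slowly. The azide chain runs N4, N9, N1, with the chlorophenyl ring on N4 and N1 at the open end. The alkene runs from C6, which carries the methyl group, to C2, which carries the nitro group. Two bonds form, N4-C2 and N1-C6, and a five-membered ring closes in the product. N4-N9 and C2-C6 each drop to a single bond. That much anyone can see with a marker in hand.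

Now we follow the forecaster through the ends of these molecules, one at a time. The forecaster reasoned that the nitro group on C2 would drain electron density from the alkene and make C6 the electrophilic site. It mistook N1 for the most nucleophilic end of the azide and N4 for the more electrophilic end, though in an azide the substituted nitrogen is the nucleophilic end and the terminal nitrogen the electrophilic one. On the forecaster's premise, the main interaction should be N1 reaching for C6. N1-C6 should then be considerably more developed than N4-C2 at the transition state. Both forming bonds should still be long at that point, and N4-C2 should be the longer of the two. The forecaster argued that the nitro group would narrow the frontier orbital gap and bring down the cost of the addition. It reasoned that an appreciably exothermic reaction with a narrow gap should have its transition state on the early side. We leave its figures off the board for now.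

We turn to the calculation and walk along it. The path runs in one stage.

How long are the two new bonds at the saddle point? The optimised structure has N1-C6 measuring 2.02 Å at the transition state. The forecast of 2.12 Å for N1-C6 proved 0.10 Å too long, which counts as a hit. At the other end of the ring, the same structure has N4-C2 measuring 2.13 Å. The forecast of 2.38 Å for N4-C2 proved 0.25 Å too long. For scale, we write the finished ring beside these, where the path ends with N1-C6 measuring 1.48 Å at the product end of the path and N4-C2 measuring 1.42 Å.

Lengths alone leave us asking how far the bonding has come. By bond order is meant the Wiberg bond order in the IAO basis, by charge the IAO charge, at B3LYP-D3(BJ)/def2-SVP. The two new bonds at the saddle point show a bond order of 0.43 for N1-C6 at the transition state and a bond order of 0.33 for N4-C2. The bonds present in the two partners show a bond order of 2.06 for N1-N9, a bond order of 1.40 for N4-N9 and a bond order of 1.44 for C2-C6. Set against the two ends of the path, N1-C6 has made 43% of its change in bond order, and N4-C2 has made 32% of its change in bond order. On average the two forming bonds stand at 38% of their change in bond order. Beside that figure we note a synchronicity of 0.85 at the transition state. The blind forecast that the transition state would be early holds: this is an early transition state.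

That leaves the energies, and we need to agree on how we count them. Here the level is ωB97M-V/def2-TZVP//B3LYP-D3(BJ)/def2-SVP in the gas phase, energies are told in electronic energy and a barrier is measured from the separated molecules, save where something else is named. Across the whole step the calculation has a reaction energy of -31.2 kcal/mol in electronic energy between the separate, relaxed molecules of the two sides at ωB97M-V/def2-TZVP//B3LYP-D3(BJ)/def2-SVP in the gas phase.

Now we pull the saddle point apart into its two partners and what they do to each other. The electronic distortion energy of partner A at B3LYP-D3(BJ)/def2-SVP in the gas phase, 24.0 kcal/mol, is larger than that of partner B, 9.5 kcal/mol. Between the partners stands an electronic interaction energy of -21.0 kcal/mol between the two distorted partners at the transition state at B3LYP-D3(BJ)/def2-SVP in the gas phase. The 24.0 kcal/mol of electronic energy to distort partner A, the 9.5 kcal/mol of electronic energy to distort partner B and the electronic interaction energy of -21.0 kcal/mol between them add up to the barrier of 12.5 kcal/mol in electronic energy above the separated molecules at B3LYP-D3(BJ)/def2-SVP in the gas phase.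

Our last energy on the board is a barrier of 18.9 kcal/mol in electronic energy above the separated molecules at ωB97M-V/def2-TZVP//B3LYP-D3(BJ)/def2-SVP in the gas phase. The blind forecast of 16.0 kcal/mol for the barrier in electronic energy above the separated molecules at ωB97M-V/def2-TZVP//B3LYP-D3(BJ)/def2-SVP in the gas phase proved 2.9 kcal/mol too low.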